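`CC(C)[C:6](=[CH2:4])[CH-:5][N+:7]#[C:3]C`

C3-C4 is the bond you have to make, and you will find it in this reaction: `CC(C)[C:6](=[CH2:4])[CH-:5][N+:7]#[C:3]C>>CC(C)[C:6]1=[CH:5][N:7]=[C:3](C)[CH2:4]1`. As drawn, from left to right, this step is a 1,5-electrocyclisation of a C-vinyl nitrile ylide. What do you have on the left? An open chain. C4 is a methylene end, double-bonded to C6. C6 carries an isopropyl group and is joined to C5, which holds one hydrogen and the formal negative charge. N7 holds the formal positive charge and is triple-bonded to C3, and C3 carries a methyl group. What do you have on the right? A neutral five-membered ring of C3, C4, C6, C5 and N7. Which bond is new? C3-C4 forms. Which bond is gone? None breaks as drawn. C6-C4 drops to a single bond, and C5-C6 rises to a double bond. C3-N7, triple on the left, is double on the right. The geometries come from B3LYP-D3(BJ)/def2-SVP and stay the same at both levels; a reaction energy is the difference between the reactant and the product, each at its lowest located minimum; the comparison is of electronic energies in the gas phase. From B3LYP-D3(BJ)/def2-SVP to B3LYP-D3(BJ)/def2-TZVP this step's reaction energy goes from -41.2 kcal/mol to -40.2 kcal/mol: the reaction energy shifts by +1.0 kcal/mol. For this class (99 counted steps), the median shift is +1.2 kcal/mol and eight of ten fall between +0.6 kcal/mol and +1.9 kcal/mol; this step, one of those counted, lies inside that span. On a further step of the class, its reaction energy at B3LYP-D3(BJ)/def2-SVP plus 1.2 kcal/mol stands for the one at B3LYP-D3(BJ)/def2-TZVP, usually to within 0.7 kcal/mol, that span's farthest reach from its median; it is the shift's spread that the margin measures: how near either level comes to the true value is another matter. Worked on this step, -41.2 kcal/mol plus 1.2 kcal/mol makes -40.0 kcal/mol; the calculation at B3LYP-D3(BJ)/def2-TZVP has -40.2 kcal/mol, 0.2 kcal/mol away, inside the margin.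

How often such an estimate holds was counted on some computed cases of the class; for further cases it may hold less often.

This step's reaction energy is better taken from ωB97M-V/def2-TZVP, which on the same geometries gives -50.1 kcal/mol.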